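`COc1cc[c:7]([O:2][C:3](SC)=[S:5])cc1>>COc1cc[c:7]([S:5][C:3](SC)=[O:2])cc1`

`CS[C:3](=[S:5])[O:2][c:7]1ccccc1>>CS[C:3]([S:5][c:7]1ccccc1)=[O:2]`

Read from left to right, both reactions drawn here are of one class: each is a 1,3 shift of an aryl group from oxygen to sulfur in O-aryl thiono compounds.

One group is all that separates the two structures: the methoxy member has a methoxy group on the benzene ring, and the hydrogen member has a hydrogen at that ring position. Each starting molecule is a benzene ring joined through O2 to C3, with C7 as the ring carbon that bears O2. C3 has a double bond to S5 and a single bond to the sulfur of a methylthio group. In both reactions the bond C7-S5 forms and the bond C7-O2 breaks. In the same step O2-C3 rises to a double bond and C3-S5 drops to a single bond. The methoxy group stands on the ring carbon straight across from C7, in the para position. That places it on no reacting atom and next to none: it is further off. The methylthio group on C3 is the same in both members. Each product has the ring on S5 and S5 on C3, and C3 is now a carbonyl carbon with O2 as its oxygen, still bearing the methylthio group. The methoxy member's product keeps its methoxy group at the para position.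

For either member a barrier is the height above the reactant at its lowest located minimum; which barrier is the lower is said only for gaps over 1.0 kcal/mol; the geometries come from B3LYP-D3(BJ)/def2-SVP for both kinds of energy, the harmonic frequencies from the same level; all barriers here come from one level, B3LYP-D3(BJ)/def2-SVP, in the gas phase; for the free energies every molecule counts as an ideal gas at 1 atm and 298.15 K.

The barriers in electronic energy are 42.2 kcal/mol for the methoxy member and 40.4 kcal/mol for the hydrogen member; the gap is 1.8 kcal/mol, and the lower barrier is the hydrogen member's.

The methoxy member's barrier stands at 41.7 kcal/mol and the hydrogen member's at 39.5 kcal/mol in free energy; between the two lies a gap of 2.2 kcal/mol, the hydrogen member being the lower.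

The methoxy member's barrier moves by -0.5 kcal/mol from electronic energy to free energy, the hydrogen member's by -0.9 kcal/mol; with its sign, as the hydrogen member's barrier less the methoxy member's, the gap reads -1.8 kcal/mol and then -2.2 kcal/mol: a move of 0.4 kcal/mol.

Across 43 counted pairs of 48 reactions in this class, the median size of a barrier's move is 1.2 kcal/mol, that of a gap's move 0.3 kcal/mol; 0.5 kcal/mol or less is the move of eight gaps in ten; counted over the 13 pairs whose gap is called in electronic energy: the same order in free energy in 12, the other order in none, too close to call in 1; this pair is among those counted.

For a further pair of this class, the gap in electronic energy carries over to free energy as it is, within 0.5 kcal/mol in eight cases of ten; the barriers themselves move at least twice as far: 1.2 kcal/mol in the median against 0.3 kcal/mol; what is counted is what the change of the kind of energy does to a pair's gap, not the error of the harmonic treatment.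

For this pair the gap's move is 0.4 kcal/mol: within the 0.5 kcal/mol that covers eight cases of ten; the hydrogen member has the lower barrier in electronic energy and in free energy alike: the order holds.

How often such an estimate holds was counted on some computed cases of the class; for further cases it may hold less often.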